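Start with the groups at the reacting atoms, as you can read them off this step: `C[C:7]1(C)[N:9]=[N:1][C:3]2(CCCC2)[S:5]1>>C[C:7](C)=[S+:5][C-:3]1CCCC1.[N:9]#[N:1]`. C7 carries two methyl groups, and C3 is the spiro atom that the cyclopentane ring shares with the second ring. As drawn, from left to right, this step is a loss of dinitrogen from a 2,5-dihydro-1,3,4-thiadiazole to a reactive thiocarbonyl ylide, which goes on to a thiirane in the Barton-Kellogg olefination.

What is the molecule on the left? It is one neutral spiro compound whose second ring has five members: C7, N9, N1, C3 and S5, with a double bond between N9 and N1. What stands on the right? You find two separate molecules. One is dinitrogen, made up of N9 and N1 alone. The other is the ylide, in which S5 links C7 and C3, with a formal positive charge on S5 and a formal negative charge on C3. These two formal charges lie on neighbouring atoms and cancel, so the ylide is neutral overall.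

Which bonds are gone? C7-N9 breaks and N1-C3 breaks, so the five-membered ring opens at two places. Which bonds are new? No bond on the right joins a new pair of atoms. C7-S5 rises to a double bond, and N9-N1 becomes a triple bond. How many rings can you count? The reactant has two, and the ylide has one, the cyclopentane ring, with the negative charge on its carbon C3.

The level is B3LYP-D3(BJ)/def2-SVP in the gas phase, for geometries and harmonic frequencies too; throughout this class one molecule becomes two; both reaction energies are taken between the separate, relaxed molecules of the two sides, the reactant side's energy being taken off the product side's. A correction of -4.8 kcal/mol leads from this step's reaction energy of 18.9 kcal/mol in electronic energy to 14.1 kcal/mol with zero-point energy. Splitting one molecule into two turns some vibrations into free motion; each vibration holds zero-point energy even at absolute zero, and the product side carries less of that energy. Over all 8,144 computed steps in which one molecule becomes two, whatever their class, none larger than 24 non-hydrogen atoms, the median correction is -3.8 kcal/mol, four in five from -5.0 kcal/mol to -2.4 kcal/mol; without a class to go by, the estimate is the electronic reaction energy less 3.8 kcal/mol, give or take 1.4 kcal/mol. Narrowed to this class (31 counted steps) the median correction is -4.5 kcal/mol and four in five fall between -5.0 kcal/mol and -4.2 kcal/mol; this step lies inside that range. The reaction energy with zero-point energy of a further step of this class is estimated by its electronic reaction energy less 4.5 kcal/mol, the margin being 0.5 kcal/mol, that range's farthest reach from its median; neither margin says how accurate a reaction energy is at this level: each measures the spread of the correction. Here the rule by the count of molecules yields 15.1 kcal/mol and the calculation 14.1 kcal/mol: a gap of 1.0 kcal/mol, inside that rule's margin of 1.4 kcal/mol. By the class's median, 18.9 kcal/mol less 4.5 kcal/mol, the estimate for this step is 14.4 kcal/mol: a gap of 0.3 kcal/mol to the computed 14.1 kcal/mol, inside the class's margin of 0.5 kcal/mol; of the two the class's rule lands nearer. This step's electronic reaction energy is better taken from ωB97M-V/def2-TZVP, which on the same geometries gives +16.0 kcal/mol.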